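Let us begin with what stands on the board. The hydrogen member is `N[c:4]1[cH:9]o[cH:2][cH:3]1`, a five-membered ring with one oxygen, and its product is `N[C:4]1=[CH:3][C@@H:2]2O[C@@H:9]21`. The two carbons beside the ring oxygen are C9 and C2. The new bond is C9-C2, which forms across the ring. The product has a three-membered oxygen ring and a four-membered carbon ring that share this edge. An amino group sits on C4 in both members. The amino member, `N[c:9]1o[cH:2][cH:3][c:4]1N`, carries a further amino group on C9, where the other has a hydrogen. The change therefore sits directly on an atom that gains a bond, and next to the ring oxygen.

What would one expect from the structures alone? The forecaster reasoned that the closure is forced by the oxygen bridge into an unfavourable sense, and it reasoned that both barriers would be large. It thought that the starting ring with nitrogen on C9 would have little extra stabilisation to give up. The forecaster argued that electron deficiency and odd-electron character would develop at C9 on the way to the saddle point, and that the neighbouring nitrogen lone pair would steady them. It also expected the carbon that ends up bearing both nitrogen and oxygen to profit from lone-pair donation into the adjacent polar bond. The bare methine of the hydrogen member should have nothing of that kind to offer. The forecaster concluded that the amino member would have the lower barrier.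

Before we write any energy, the convention: barriers are counted from the minimum at the reactant end of the path; unless something else is named they are given in electronic energy, in the gas phase, at ωB97M-V/def2-TZVP//B3LYP-D3(BJ)/def2-SVP. On the question of which member comes first, the blind forecast that the amino member would have the lower barrier holds: the barrier in electronic energy above the minimum at the reactant end of the path at ωB97M-V/def2-TZVP//B3LYP-D3(BJ)/def2-SVP in the gas phase for the amino member, 88.7 kcal/mol, is lower than that for the hydrogen member, 93.8 kcal/mol. For the pair we note that the barrier in electronic energy above the minimum at the reactant end of the path at ωB97M-V/def2-TZVP//B3LYP-D3(BJ)/def2-SVP in the gas phase of the amino member lies 5.1 kcal/mol below that of the hydrogen member. As to the size of that gap, the blind forecast of 4.0 kcal/mol for the gap by which the amino member would lie below the other, both barriers taken in electronic energy above the minimum at the reactant end of the path at ωB97M-V/def2-TZVP//B3LYP-D3(BJ)/def2-SVP in the gas phase, came out 1.1 kcal/mol too small, which counts as a hit.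

Now we look at where the step ends. In the calculation, the reaction energy in electronic energy between the minima at the two ends of the path at ωB97M-V/def2-TZVP//B3LYP-D3(BJ)/def2-SVP in the gas phase for the hydrogen member, 57.3 kcal/mol, and that for the amino member, 57.2 kcal/mol, are about the same.

Next, the two saddle points, one member at a time. The transition state of the hydrogen member is central. The transition state of the amino member is early.

We turn to the charges, and here the charges are IAO charges and the bond orders are of Wiberg's kind, in the IAO basis, at B3LYP-D3(BJ)/def2-SVP. The substituted atom is the one to ask about at the start: the charge on C9 at the transition state of the hydrogen member, -0.27 e, is more negative than that at the transition state of the amino member, 0.41 e. Its partner in the new bond comes next, and the computed charges say that the charge on C2 at the transition state of the hydrogen member, 0.23 e, is more positive than that at the transition state of the amino member, -0.26 e.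

Which charge at the transition state goes with the barrier in this pair?

In this pair the lower barrier in electronic energy above the minimum at the reactant end of the path at ωB97M-V/def2-TZVP//B3LYP-D3(BJ)/def2-SVP in the gas phase goes with the more negative charge on C2 at the transition state.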